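`[CoH:4]<-1(<-[P:1](C)(c2ccccc2)C)(<-[C-]#[O+])(<-[C-]#[O+])<-[CH:3](=[CH2:2]1)CO/N=C/[C@@H]1[C@@H]2CN(CC2)C1`

The organic partner, an allyl oxime ether that ends in a bicyclic amine, is bound to Co4 through its alkene, C3-C2, and H4 sits on the same metal: `[CoH:4]<-1(<-[P:1](C)(c2ccccc2)C)(<-[C-]#[O+])(<-[C-]#[O+])<-[CH:3](=[CH2:2]1)CO/N=C/[C@@H]1[C@@H]2CN(CC2)C1>>[Co:4](<-[C-]#[O+])(<-[C-]#[O+])(<-[P:1](c1ccccc1)(C)C)[C@H:3](CO/N=C/[C@H]1CN2CC[C@H]1C2)[CH3:2]`

Arrows mark ligand atoms that lend electrons to the metal, and arrows from neighbouring carbons stand for one side-on hold. What else sits on the metal? At the start Co4 bears dimethylphenylphosphine and two carbon monoxide ligands. What happens here? What happens here is an insertion of an alkene into a cobalt-hydrogen bond that gives the branched alkyl. Where does the phosphine stand? On Co4, P1 starts opposite H4, and at the end it stands beside H4. And how does the alkene begin? At the start the alkene lies across the line from Co4 to H4, so its turn is part of the climb. The neural network potential OrbMol v2 gave the energies and structures; OrbMol v2 aims to copy ωB97M-V/def2-TZVPD, and a small network trained at that level on like steps corrected geometries and energies alike. All three points were calculated as singlets.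

The forecaster saw the structures, the type of step, the method and a remark on the start, and no number. It reasoned that the turn of the alkene gave up some back-donation from the metal and took a sizeable share of the barrier. It judged the phosphine a strong donor, which made H4 electron-rich and mobile yet held the alkene tighter, and it took these effects to cancel in part. It expected the carbon monoxide ligands to keep Co4 electrophilic enough for an easy migration. The forecaster reasoned that placing Co4 on C3 brought the oxime ether arm and its bulky amine toward the ligands at a small steric cost, while H4 reached the unhindered terminal carbon C2 with ease. It noted that the ether oxygen polarized the alkene a little and that no cationic charge stood ready to help the migration. It pictured the saddle point as a compact cyclic arrangement of Co4, C3, C2 and H4, early in the transfer of H4 to C2, with H4 still largely held by Co4.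

Counting starts at the first minimum, in gas-phase electronic energy. What does the climb cost? The path passes through a saddle point 8.2 kcal/mol above the start. One initial conformer stands behind the barrier. And the far end of the step? End minus start is 0.7 kcal/mol, too little to call one the lower. Zero-point energy is not part of the electronic energies, while a hydrogen moves in this step.

Now watch the atoms. C2-H4 forms while Co4-H4 and Co4-C2 turn into an agostic contact. Follow H4 first. In the first minimum Co4-H4 is 1.46 Å, at the transition state 1.49 Å, in the second minimum 1.76 Å. C2-H4 goes from 1.63 Å at the saddle point to 1.16 Å in the second minimum. What of the terminal carbon and the metal? Co4-C2 moves from 2.05 Å through 2.11 Å in the transition structure to 2.21 Å. Then look at the alkene itself. C3-C2 is 1.40 Å in the first minimum, 1.40 Å at the transition state and 1.50 Å in the second minimum. Co4-C3 is 2.07 Å at the saddle point and 1.96 Å in the second minimum. The angle C3-Co4-H4 measures 88° in the transition structure. And the phosphine? Co4-P1 moves from 2.21 Å in the first minimum to 2.20 Å at the transition state and to 2.17 Å in the second minimum. What do you find at the end of the path? At the end H4 and C2 are held by Co4 in an agostic contact, which the drawing leaves out.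

This is a single step of the cycle, from a complex taken as formed. Forms with the ligands rearranged were not computed. No other reactive group of the molecule was examined.

How did the forecast fare? On the barrier the forecaster gave 11.0 kcal/mol, which is 2.8 kcal/mol too high. And its picture of the saddle point? On C2-H4 at the saddle the forecaster gave 1.65 Å, which is 0.02 Å too long. The guess of 1.54 Å for Co4-H4 in the transition structure was 0.05 Å too long. The calculation did not choose which carbon ends on cobalt; the drawing set it.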